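We start with what is drawn on the board: `C[C:3](=[O:6])[O:8][CH2:9][CH2:4]c1cccc(Cl)c1>>C[C:3]([OH:6])=[O:8].Clc1cccc([CH:4]=[CH2:9])c1`. In the reactant, C4 carries H4 and the 3-chlorophenyl ring, C9 next to it carries O8 of the acetate, and O6 is the carbonyl oxygen of that acetate. H4-O6 forms, H4-C4 breaks and C9-O8 breaks, and the reacting atoms make a ring of six atoms at the transition state. Beside it we write `C[C:3](=[O:6])[O:8][CH2:9][CH2:4]c1ncco1`. The group on C4 is now oxazol-2-yl, and the rest of the molecule stands as before. The change sits directly on C4, an atom that loses its bond to H4.

A blind forecaster expected negative charge to gather on C4 as H4 leaves. It reasoned that a group able to accept that charge should stabilise the transition state. The forecaster reasoned that the 3-chlorophenyl ring would offer ordinary conjugation with the forming double bond. The forecaster thought the oxazol-2-yl ring nitrogen could accept charge from C4, and it expected the new double bond to be well conjugated with the ring. The forecaster expected the oxazol-2-yl member to have the lower barrier, and it also guessed a gap between the two.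

Energies are given in electronic energy at ωB97M-V/def2-TZVP//B3LYP-D3(BJ)/def2-SVP in the gas phase, unless something else is named, and a barrier is counted from the reactant at its lowest located minimum. On the order of the two members, the blind forecast that the oxazol-2-yl member would have the lower barrier holds: the barrier in electronic energy above the reactant at its lowest located minimum at ωB97M-V/def2-TZVP//B3LYP-D3(BJ)/def2-SVP in the gas phase for the oxazol-2-yl member, 46.5 kcal/mol, is lower than that for the 3-chlorophenyl member, 49.3 kcal/mol. The blind forecast of 1.5 kcal/mol for the gap by which the oxazol-2-yl member would lie below the other, both barriers taken in electronic energy above the reactant at its lowest located minimum at ωB97M-V/def2-TZVP//B3LYP-D3(BJ)/def2-SVP in the gas phase, came out 1.3 kcal/mol too small, which counts as a hit. Set side by side, the barrier in electronic energy above the reactant at its lowest located minimum at ωB97M-V/def2-TZVP//B3LYP-D3(BJ)/def2-SVP in the gas phase of the 3-chlorophenyl member lies 2.8 kcal/mol above that of the oxazol-2-yl member.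

Now we look at the two transition states. The bond orders are of Wiberg's kind, in the IAO basis and the charges are IAO charges, at B3LYP-D3(BJ)/def2-SVP. We begin at the atom that bears the new group, with H4-C4: the share of its change in bond order that H4-C4 has made at the transition state of the oxazol-2-yl member, 64%, is larger than that at the transition state of the 3-chlorophenyl member, 58%. Next we go to the oxygen that receives the hydrogen, and to H4-O6: the share of its change in bond order that H4-O6 has made at the transition state of the oxazol-2-yl member, 59%, is larger than that at the transition state of the 3-chlorophenyl member, 52%. Across the ring stands C9-O8: the share of its change in bond order that C9-O8 has made at the transition state of the oxazol-2-yl member, 43%, is smaller than that at the transition state of the 3-chlorophenyl member, 50%.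

Now we read one member's bonds against each other. At the transition state of the oxazol-2-yl member, H4-O6 is further along than C9-O8, and at the transition state of the oxazol-2-yl member, C9-O8 is less advanced than H4-C4. For the position along the path, the transition state is central in both members.

We turn to the atoms themselves, with C4 on the board: the charge on C4 at the transition state of the 3-chlorophenyl member, -0.34 e, is more positive than that at the transition state of the oxazol-2-yl member, -0.39 e. At the other end of the ring, on O8, the charge on O8 at the transition state of the 3-chlorophenyl member, -0.42 e, is more negative than that at the transition state of the oxazol-2-yl member, -0.38 e. The two members are about the same in the charge on H4, the charge on C9 and the charge on O6, all at the transition state.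

Where the step ends, the reaction energy in electronic energy between the separate, relaxed molecules of the two sides at ωB97M-V/def2-TZVP//B3LYP-D3(BJ)/def2-SVP in the gas phase for the oxazol-2-yl member, 16.1 kcal/mol, and that for the 3-chlorophenyl member, 16.7 kcal/mol, are about the same. We close with a second pair of barriers: the barrier in electronic energy above the reactant at its lowest located minimum at B3LYP-D3(BJ)/def2-SVP in the gas phase for the 3-chlorophenyl member, 45.8 kcal/mol, is higher than that for the oxazol-2-yl member, 42.9 kcal/mol.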